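The bonds to make and break are what we look at in `C/[N:9]=[C:6](C1OCCO1)/[CH:8]=[C:3](/C)[O:2][C:1](C)=O>>C[N:9](/[C:6](C1OCCO1)=[CH:8]\[C:3](C)=[O:2])[C:1](C)=O`: N9-C1 forms and O2-C1 breaks. C1 is the carbonyl carbon of the acetyl group; in the reactant it is bonded to O2, and in the product it is bonded to N9. The atoms C3, C8 and C6 link O2 to N9, and the drawn bonds along that chain change too. C3-O2 rises to a double bond, C8-C3 drops to a single bond, C6-C8 rises to a double bond and N9-C6 drops to a single bond. The dioxolane ring stays on C6, a methyl group stays on C3, and the nitrogen carries its methyl group on both sides. The step drawn here, read from left to right, is a 1,5-shift of an acyl group from oxygen to nitrogen.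

In the calculation, the saddle point and the minima on both sides were optimised at B3LYP-D3(BJ)/def2-SVP, and every other level we use is a single point on those geometries. Our questions are plain. How high is the barrier at each level, what is the reaction energy at each, and by how much does each barrier differ from that of the geometry's own level? The level is B3LYP-D3(BJ)/def2-SVP in the gas phase and the energies are given in electronic energy, unless something else is named; a barrier is counted from the reactant at its lowest located minimum.

The optimised structures themselves carry a 6.9 kcal/mol barrier in electronic energy above the reactant at its lowest located minimum at B3LYP-D3(BJ)/def2-SVP in the gas phase. What does a level with another basis set give? A single point on those geometries comes out with an 8.0 kcal/mol barrier in electronic energy above the reactant at its lowest located minimum at B3LYP/6-31G(d)//B3LYP-D3(BJ)/def2-SVP in the gas phase. Now we keep the basis set of the geometry's own level and take another functional. A single point on the same geometries carries a 5.0 kcal/mol barrier in electronic energy above the reactant at its lowest located minimum at PBE0-D3(BJ)/def2-SVP//B3LYP-D3(BJ)/def2-SVP in the gas phase. Then comes a level that differs from the geometry's own in both functional and basis set, and for it the calculation has an 8.6 kcal/mol barrier in electronic energy above the reactant at its lowest located minimum at M06-2X/6-311+G(d,p)//B3LYP-D3(BJ)/def2-SVP in the gas phase.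

Now the two sides of the step. Product against reactant, the optimised minima come to a reaction energy of -10.7 kcal/mol in electronic energy between the separate, relaxed molecules of the two sides at B3LYP-D3(BJ)/def2-SVP in the gas phase. The first level on those geometries gives a reaction energy of -9.0 kcal/mol in electronic energy between the separate, relaxed molecules of the two sides at B3LYP/6-31G(d)//B3LYP-D3(BJ)/def2-SVP in the gas phase. The second gives a reaction energy of -11.2 kcal/mol in electronic energy between the separate, relaxed molecules of the two sides at PBE0-D3(BJ)/def2-SVP//B3LYP-D3(BJ)/def2-SVP in the gas phase. The third gives a reaction energy of -9.5 kcal/mol in electronic energy between the separate, relaxed molecules of the two sides at M06-2X/6-311+G(d,p)//B3LYP-D3(BJ)/def2-SVP in the gas phase.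

We return to the saddle point and set each barrier against the geometry's own level, in the order we have just taken. In electronic energy in the gas phase, the change from B3LYP-D3(BJ)/def2-SVP to B3LYP/6-31G(d)//B3LYP-D3(BJ)/def2-SVP raises the barrier, counted from the reactant at its lowest located minimum, by 1.2 kcal/mol. Turning to the level that keeps the basis set, in electronic energy in the gas phase, the change from B3LYP-D3(BJ)/def2-SVP to PBE0-D3(BJ)/def2-SVP//B3LYP-D3(BJ)/def2-SVP lowers the barrier, counted from the reactant at its lowest located minimum, by 1.9 kcal/mol. Finally, for the level with both functional and basis set changed, in electronic energy in the gas phase, the change from B3LYP-D3(BJ)/def2-SVP to M06-2X/6-311+G(d,p)//B3LYP-D3(BJ)/def2-SVP raises the barrier, counted from the reactant at its lowest located minimum, by 1.7 kcal/mol.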